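`[H]/[N:2]=[CH:4]/CO.C[CH:7](C)[CH2:9][NH2:8]`

What sits at the reacting atoms? You can read it off the drawing: a hydroxymethyl group on C4 of the imine and two methyl groups on C7 of the amine, in `[H]/[N:2]=[CH:4]/CO.C[CH:7](C)[CH2:9][NH2:8]>>C[CH:7](C)[CH:4](CO)[NH2:2].[NH:8]=[CH2:9]`. The class of this step gathers steps that start from two molecules, drawn from a public data set and recomputed at one level, in each of which, as here, a carbon-carbon bond forms, a hydrogen-nitrogen bond forms, a carbon-carbon bond breaks, a hydrogen-nitrogen bond breaks, a carbon-nitrogen single bond becomes a double bond and a carbon-nitrogen double bond becomes a single bond. Of a structure only the changing bonds, and which of them have an atom in common, decide on membership; 10 non-hydrogen atoms is the largest member's size.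

Which molecules do you have here? On the left stands an imine, `[H]/[N:2]=[CH:4]/CO`: N2 carries one hydrogen and a double bond to C4, and C4 carries one hydrogen beside the hydroxymethyl group. Its partner, `C[CH:7](C)[CH2:9][NH2:8]`, is a primary amine, isobutylamine: N8 carries two hydrogens, one of them H8, and is bonded to the methylene carbon C9, and C9 is bonded to C7, which carries one hydrogen beside its two methyl groups.

Which bonds change? C7-C4 forms and C7-C9 breaks. H8-N2 forms and N8-H8 breaks. C9-N8 rises to a double bond and C4-N2 drops to a single bond. At the saddle point the reacting atoms form a ring of six atoms.

What do you get? Two molecules. One is an amino alcohol, `C[CH:7](C)[CH:4]([NH2:2])CO`, in which C4 now bears an isopropyl group through C7 and N2 is an amino group holding the former H8. The other is methanimine, `[CH2:9]=[NH:8]`, with its new double bond between C9 and N8.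

The two barriers are taken from the separated molecules; one level serves throughout, B3LYP-D3(BJ)/def2-SVP, for geometries and harmonic frequencies too; free energies are for ideal gases at 1 atm each, 298.15 K; in this class two molecules meet at the saddle point. Three terms lead from the electronic barrier to the free energy of activation: zero-point energy, thermal enthalpy, and minus the temperature times the entropy, each as a change. A correction of +11.2 kcal/mol leads from this step's barrier of 66.2 kcal/mol in electronic energy to 77.4 kcal/mol in free energy. By itself the entropy term is +13.2 kcal/mol: two molecules that moved freely are one unit at the saddle point, and that motion is now vibration. Over 91 counted steps of the class: a median correction of +10.5 kcal/mol, +8.4 kcal/mol to +11.7 kcal/mol for four in five; this step's correction lies inside that range. Adding 10.5 kcal/mol to the electronic barrier of each of these steps gave the one in free energy to within 2.1 kcal/mol in at least four cases in five: the margin to keep. 66.2 kcal/mol plus 10.5 kcal/mol makes 76.7 kcal/mol; computed: 77.4 kcal/mol; the gap, 0.7 kcal/mol, lies inside the margin. With the geometries unchanged, a better level, ωB97M-V/def2-TZVP, gives this step an electronic barrier of 80.1 kcal/mol.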